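Acetic acid, `C[C:3](O)=[O:4]`, carries a methyl group and a hydroxyl group on its carbonyl carbon C3, which is double-bonded to the oxygen O4. Vinyl alcohol, `O[CH:6]=[CH2:2]`, carries a hydroxyl group on C6, one end of its carbon-carbon double bond; the other end, C2, is a methylene end with two hydrogens. The reaction as drawn is `C[C:3](O)=[O:4].O[CH:6]=[CH2:2]>>C[C:3]1(O)[O:4][CH:6](O)[CH2:2]1`. In this step, as in every member of its class, a carbon-carbon bond forms, a carbon-oxygen bond forms, a carbon-carbon double bond becomes a single bond and a carbon-oxygen double bond becomes a single bond; the members are steps that start from two molecules, all from a public data set and recomputed here. In the steps of one class the same bonds change and the same ones share an atom; the members have at most 10 non-hydrogen atoms.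

Which bonds change, and between which atoms? The methylene end C2 of vinyl alcohol joins the carbonyl carbon C3 of the acid: C3-C2 forms. The carbonyl oxygen O4 joins the hydroxyl-bearing carbon C6: O4-C6 forms. C6-C2 drops to a single bond, and C3-O4 drops to a single bond.

What do the reacting atoms make at the saddle point? There C3, C2, C6 and O4 form a ring of four atoms, with each molecule contributing a pair of bonded atoms.

What is new in the product? It has a new ring of four members, with O4 as the ring oxygen between C3 and C6 and C2 as the ring methylene between the same two carbons. C3 now bears the methyl and hydroxyl groups beside its two ring bonds, and C6 bears its hydroxyl group and one hydrogen beside its two ring bonds.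

Counted from the separated molecules: electronic energies, gas phase, geometries from B3LYP-D3(BJ)/def2-SVP throughout. From B3LYP-D3(BJ)/def2-SVP to ωB97M-V/def2-TZVP this step's barrier goes from 48.7 kcal/mol to 49.9 kcal/mol: by +1.2 kcal/mol. In its class, 193 steps computed alike, the same change comes to +1.0 kcal/mol in the median and to between -0.5 kcal/mol and +3.1 kcal/mol in eight of ten: this step lies inside that span. The class moves by +1.0 kcal/mol in the median, by less than its allowance; on a single step the median may help or not; for a next step of this class computed alike, add the class's median to its barrier at B3LYP-D3(BJ)/def2-SVP and allow 2.1 kcal/mol either way for the barrier at ωB97M-V/def2-TZVP: the sum lay that near in eight of ten or more of the steps counted. With nothing added this step's barrier at B3LYP-D3(BJ)/def2-SVP lies 1.2 kcal/mol from the one at ωB97M-V/def2-TZVP; the class's median brings it to 49.7 kcal/mol, which is 0.2 kcal/mol off: within the allowance. The 193 steps counted include this step.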